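Let us begin with the bonds, and here is the step as drawn: `C[N+:5]([C-:8](OC(F)(F)F)[CH:2]=[CH2:7])=[CH2:9]>>C[N:5]1[C:8](OC(F)(F)F)=[CH:2][CH2:7][CH2:9]1`. One bond has to be made, C9-C7. Nothing has to break outright. Look at the neighbouring bonds as well: N5-C9 drops to a single bond, C2-C7 drops to a single bond, and C8-C2 rises to a double bond.

As drawn, from left to right, this step is a 1,5-electrocyclisation of a C-vinyl azomethine ylide.

What sits on these atoms? C9 and C7 are the two methylene ends of the chain, C9 attached to N5 and C7 attached to C2. N5 carries the formal plus charge and a methyl group. C8 carries the formal minus charge and the trifluoromethoxy group. The two ends join, and the product `CN1CCC=C1OC(F)(F)F` holds a five-membered ring with one nitrogen in it.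

So what do you need to ask? How far apart are the two ends at the saddle point? How far has the new bond come there, and what has become of its neighbours? How high is the climb?

Take the distance. The optimised saddle point has a C9-C7 distance of 2.48 Å at the transition state, and the finished bond ends up with a C9-C7 distance of 1.54 Å at the product end of the path.

Now for the bonding itself. For what comes next, the charges are IAO charges and the bond orders are of Wiberg's kind, in the IAO basis, at B3LYP-D3(BJ)/def2-SVP. The new bond shows a bond order of 0.43 for C9-C7 at the transition state, and C9-C7 stands at 31% of its change in bond order. Around the chain you find a bond order of 1.29 for N5-C9, a bond order of 1.46 for C8-C2 and a bond order of 1.46 for C2-C7.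

What happens to the charge on the two ends? At the nitrogen end you start with -0.32 e on C9 at the reactant end of the path and reach -0.26 e on C9 at the transition state. At the vinyl end you start with -0.35 e on C7 at the reactant end of the path and reach -0.34 e on C7 at the transition state.

Where on the path does all this place the structure? The saddle point is early. Does anything interrupt the path? The path has a single stage.

Now the energies, and one convention comes with them: barriers are counted from the reactant at its lowest located minimum; unless something else is named they are given in electronic energy, in the gas phase, at ωB97M-V/def2-TZVP//B3LYP-D3(BJ)/def2-SVP. How high is the climb, then? The calculation gives a barrier in electronic energy above the reactant at its lowest located minimum at ωB97M-V/def2-TZVP//B3LYP-D3(BJ)/def2-SVP in the gas phase that comes to 8.5 kcal/mol. And where does the step end? The ring closure finishes with a reaction energy in electronic energy between the separate, relaxed molecules of the two sides at ωB97M-V/def2-TZVP//B3LYP-D3(BJ)/def2-SVP in the gas phase that comes to -46.8 kcal/mol.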